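`FC(F)(F)c1cccc([C:5]2=[CH:8][CH2:1][C:9](=[O:3])[CH2:2]2)c1`

Student: When somebody quotes the barrier for this ketone giving off carbon monoxide, which number do they mean?

Tutor: Start with the bonds. Two bonds have to break, C1-C9 and C2-C9, in the labelled ketone `FC(F)(F)c1cccc([C:5]2=[CH:8][CH2:1][C:9](=[O:3])[CH2:2]2)c1`. These are the two bonds that hold C9 in the ring. C9 leaves with O3 as carbon monoxide, `[C-:9]#[O+:3]`, and the C9-O3 bond, drawn double in the ketone, is drawn triple in that product. Among the atoms that stay behind, no new pair gets bonded; the bonds that are made are made by a change of order. C1-C8 rises to a double bond, C5-C2 rises to a double bond, and C8-C5 drops to a single bond. What remains is the diene `[CH2:1]=[CH:8][C:5](=[CH2:2])c1cccc(C(F)(F)F)c1`, with the aryl ring still on C5. The ring of the ketone `O=C1CC=C(c2cccc(C(F)(F)F)c2)C1` has five atoms, and the diene has none of them in a ring.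

As drawn, from left to right, this step is a cheletropic loss of carbon monoxide from a cyclic ketone to a diene.

So what is open? How high is the saddle point on this path? From which point is that height counted? And how far does the number move when the same structures go to another level?

Throughout, energies are given in electronic energy at ωB97M-V/def2-TZVP//B3LYP-D3(BJ)/def2-SVP in the gas phase, unless something else is named, and a barrier is counted from the reactant at its lowest located minimum. For the loss of carbon monoxide from this ketone, the calculation finds a barrier of 56.1 kcal/mol in electronic energy above the reactant at its lowest located minimum at ωB97M-V/def2-TZVP//B3LYP-D3(BJ)/def2-SVP in the gas phase.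

Now the starting point of the count. One molecule stands on the left of the arrow, so the count has one molecule to start from. The path itself, though, ends in a minimum on the reactant side, and that minimum is a starting point of its own. Counted from there, the saddle point stands at a barrier of 56.1 kcal/mol in electronic energy above the minimum at the reactant end of the path at ωB97M-V/def2-TZVP//B3LYP-D3(BJ)/def2-SVP in the gas phase.

Then the level of theory. The structures stay as they are, and only the energies are taken again on them. Keeping the structures of the saddle point and of the minima on both sides as B3LYP-D3(BJ)/def2-SVP gave them, the barrier in electronic energy above the reactant at its lowest located minimum in the gas phase is 54.6 kcal/mol at B3LYP-D3(BJ)/def2-SVP, 52.7 kcal/mol at B3LYP-D3(BJ)/6-31G(d), 50.6 kcal/mol at B3LYP-D3(BJ)/def2-TZVP, 54.0 kcal/mol at M06-2X/def2-TZVP and 56.1 kcal/mol at ωB97M-V/def2-TZVP.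

Take the shifts one at a time, each against the level of the geometry. For a change of basis, going from B3LYP-D3(BJ)/def2-SVP to B3LYP-D3(BJ)/6-31G(d)//B3LYP-D3(BJ)/def2-SVP, in electronic energy in the gas phase, lowers the barrier, counted from the reactant at its lowest located minimum, by 2.0 kcal/mol. Next, going from B3LYP-D3(BJ)/def2-SVP to B3LYP-D3(BJ)/def2-TZVP//B3LYP-D3(BJ)/def2-SVP, in electronic energy in the gas phase, lowers the barrier, counted from the reactant at its lowest located minimum, by 4.0 kcal/mol. With a change of functional as well, going from B3LYP-D3(BJ)/def2-SVP to M06-2X/def2-TZVP//B3LYP-D3(BJ)/def2-SVP, in electronic energy in the gas phase, moves the barrier, counted from the reactant at its lowest located minimum, by 0.6 kcal/mol, which counts as about the same.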